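Begin at the reactant end of the path, before any bond has started to change. Two molecules lie side by side there, and two others stand at the opposite end of the path; read the whole reaction as drawn, with its named atoms: `[CH3:6][OH:8].COC[C:1](c1ccc(F)cc1)=[O:5]>>[CH2:6]=[O:8].COC[C@H:1](c1ccc(F)cc1)[OH:5]`. The step drawn here, read from left to right, is an uncatalysed transfer of two hydrogens from an alcohol to a carbonyl group.

What are you looking at on the left? The alcohol is methanol, `[CH3:6][OH:8]`. Its carbon, C6, carries three hydrogens, and one of them is named H6. Its oxygen, O8, carries H8 and is joined to C6 by a single bond. Those two named hydrogens are the ones that travel. The partner is a ketone, `COC[C:1](c1ccc(F)cc1)=[O:5]`. Its carbonyl carbon, C1, is joined to O5 by a double bond and carries no hydrogen.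

What else sits on C1? Two groups. One is a phenyl ring, bound directly to C1, with a fluorine on the ring carbon opposite that point of attachment. The other is a methoxymethyl group: a methylene carbon next to C1, then an ether oxygen, then a methyl group. So C1 has a ring carbon on one side and a methylene carbon on the other, and that methylene carbon carries the ether oxygen.

Now, which bonds have to change? Compare the two sides atom by atom. H6 starts on C6 and ends on C1, so H6-C1 forms and H6-C6 breaks. H8 starts on O8 and ends on O5, so H8-O5 forms and O8-H8 breaks. That makes two bonds that form and two that break, all drawn in the same step. The two bonds between heavy atoms answer to this: C6-O8 rises to a double bond, and C1-O5 drops to a single bond.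

What do you have at the right-hand end? From methanol comes formaldehyde, `[CH2:6]=[O:8]`, with two hydrogens on C6. From the ketone comes a secondary alcohol, `COC[C@H:1](c1ccc(F)cc1)[OH:5]`. Its C1 carries the former H6, the hydroxyl group made of O5 and the former H8, the fluorinated phenyl ring and the methoxymethyl group: four different groups, drawn with one configuration at that centre.

Where between these two ends does the saddle point lie, and how far have the bonds come there?

Energies are electronic, at B3LYP-D3(BJ)/def2-SVP in the gas phase, counted from the complex of the two partners; how far a bond has come means the share made of its change in Wiberg bond order between the path's two ends. 33.4 kcal/mol up to the saddle point, +9.1 kcal/mol from end to end of the path. At the saddle point H6-C1 measures 1.35 Å (bond order 0.44), H8-O5 measures 1.14 Å (bond order 0.49), H6-C6 measures 1.33 Å (bond order 0.47) and O8-H8 measures 1.25 Å (bond order 0.38). There the four forming and breaking bonds have come 53% of their way on the mean; in its class, 40 steps computed alike, the median is 51% and eight of ten lie between 47% and 54%: this step lies at the upper edge of that span, within a point of its end. Cut in two at their median reaction energy, +5.8 kcal/mol, these steps part so: the less uphill half has its saddle points at a median of 50%, the other half at 53%: in this class the bonds have come less far at the saddle points of the less uphill steps; this step is of the more uphill half. Three classes, computed alike and ordered by their median reaction energies, each with that median and, behind it, the median of how far the bonds have come at its saddle points: 168 steps of the kind a 1,3-dipolar cycloaddition of a nitrile ylide to an alkene: -61.8 kcal/mol, 23%; 124 steps of the kind a transfer of two hydrogens from formic acid to a carbonyl group, drawn as one step: -17.4 kcal/mol, 42%; this step's own class, 40 steps: +5.8 kcal/mol, 51%. Eight of ten or more of the steps of this step's class keep within 4 points of its median; allow for as much on a next step of the class; less far the less uphill that next step is. At the more reliable ωB97M-V/def2-TZVP the median reaction energy for the 1,3-dipolar cycloaddition of a nitrile ylide to an alkene would be about -70 kcal/mol in place of -61.8 kcal/mol.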